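`C[c:7]1[n:4][cH:10][cH:1][n:8][n:5]1.CO/[CH:9]=[CH:2]/[N+](=O)[O-]`

The bonds C7-C9 and C1-C2 have to be made in `C[c:7]1[n:4][cH:10][cH:1][n:8][n:5]1.CO/[CH:9]=[CH:2]/[N+](=O)[O-]>>CO[C@H:9]1[C@@:7]2(C)[N:4]=[CH:10][C@H:1]([N:8]=[N:5]2)[C@@H:2]1[N+](=O)[O-]`.

The step drawn here, read from left to right, is a Diels-Alder reaction of an azine with an alkene.

What are the two molecules on the left? The azine `C[c:7]1[n:4][cH:10][cH:1][n:8][n:5]1` is a six-membered ring of three nitrogens and three carbons. N5 and N8 are neighbours, C7 stands between N5 and N4 and bears a methyl group, and C10 and C1 carry one hydrogen each. The alkene `CO/[CH:9]=[CH:2]/[N+](=O)[O-]` has a double bond between C9 and C2. C9 bears a methoxy group and one hydrogen, and C2 bears a nitro group and one hydrogen.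

What stands on the right? The single product `CO[C@@H:9]1[C@@H:2]([N+](=O)[O-])[C@@H:1]2[CH:10]=[N:4][C@@:7]1(C)[N:5]=[N:8]2` is a bicyclic molecule with C7 and C1 as bridgeheads. Three bridges of two atoms each link them: N4 with C10, N5 with N8, and C9 with C2.

Which bonds change, and between which atoms? C7-C9 joins the methoxy-bearing carbon to the methyl-bearing ring carbon, and C1-C2 joins the nitro-bearing carbon to the ring carbon opposite. As drawn, no bond breaks outright. C9-C2 drops to a single bond, and C7-N4, C7-N5, N8-C1 and C10-C1 each drop to a single bond. N5-N8 rises to a double bond, and N4-C10 rises to a double bond.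

What surrounds the new bonds on the product side? C7 has four neighbours, none of them hydrogen: N4, N5, C9 and the methyl carbon. C1 has N8, C10, C2 and one hydrogen.

The geometries come from B3LYP-D3(BJ)/def2-SVP and stay the same at both levels; by reaction energy is meant the difference between the separate, relaxed molecules of the two sides; all energies are electronic energies in the gas phase.

From B3LYP-D3(BJ)/def2-SVP to ωB97M-V/def2-TZVP this step's reaction energy goes from -5.1 kcal/mol to -10.3 kcal/mol, a shift of -5.2 kcal/mol.

Within the class, over 586 counted steps, shifts run from -5.1 kcal/mol to -2.7 kcal/mol in eight cases of ten, with a median of -3.8 kcal/mol; among those counted, this step lies under that span.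

As to a further step of the class, take 3.8 kcal/mol off the value at B3LYP-D3(BJ)/def2-SVP, and the result estimates its reaction energy at ωB97M-V/def2-TZVP, usually to within 1.3 kcal/mol, as far as that span reaches from the median; it is the shift's spread that the margin measures: how near either level comes to the true value is another matter.

Worked on this step, -5.1 kcal/mol less 3.8 kcal/mol makes -8.9 kcal/mol, against -10.3 kcal/mol at ωB97M-V/def2-TZVP, a gap of 1.4 kcal/mol, outside the margin.

How often such an estimate holds was counted on some computed cases of the class; for further cases it may hold less often.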